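`Clc1ccc([C:4]#[N+:2][S-:8])cc1.CO[C:9]#[CH:1]>>CO[c:9]1[c:4](-c2ccc(Cl)cc2)[n:2][s:8][cH:1]1`

`Fc1ccccc1[C:4]#[N+:2][S-:8].CO[C:9]#[CH:1]>>CO[c:9]1[c:4](-c2ccccc2F)[n:2][s:8][cH:1]1`

The pair shown is made of two reactions of a single class: from left to right as drawn, a 1,3-dipolar cycloaddition of a nitrile sulfide to an alkyne each time.

Common to the 4-chlorophenyl member and the 2-fluorophenyl member is the alkyne on the left-hand side, whose triple bond C9-C1 joins C9, bearing the methoxy group, to C1, bearing hydrogen. Also common is the reacting chain of the nitrile sulfide: an aryl group on C4, a triple bond C4-N2, and S8 on N2, with the positive formal charge on N2 and the negative one on S8. The right-hand side of each reaction is one molecule, with a five-membered ring of C9, C4, N2, S8 and C1. Two bonds are new there: C4-C9 and S8-C1. The triple bonds C4-N2 and C9-C1 are gone, each pair of atoms remaining bonded within the ring, and the formal charges are gone too. The one group that is changed is the aryl group. In the 4-chlorophenyl member it is a benzene ring with chlorine on the carbon opposite the point of attachment; in the 2-fluorophenyl member, a benzene ring with fluorine on the carbon next to the point of attachment. On both sides of both reactions this group is bonded to C4, an atom whose bonds change. The halogen itself is on no atom whose bonds change.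

The structures of reactants and products were optimised once, in the gas phase, and both media use them; what is compared throughout is the electronic reaction energy at B3LYP-D3(BJ)/def2-SVP; both reaction energies are defined alike: the difference between the separate, relaxed molecules of the two sides, with the left-hand side subtracted; lower means further towards the negative; at 1.0 kcal/mol or less apart, two reaction energies are too close to call.

For the reaction energy in the gas phase the calculation returns -86.7 kcal/mol for the 4-chlorophenyl member and -84.8 kcal/mol for the 2-fluorophenyl member, so that the 4-chlorophenyl member lies 1.9 kcal/mol lower.

In a conductor-like polarizable continuum model of acetonitrile the 4-chlorophenyl member shows a reaction energy of -83.0 kcal/mol, the 2-fluorophenyl member one of -81.9 kcal/mol, so that the 4-chlorophenyl member lies 1.1 kcal/mol lower.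

On paper, the 2-fluorophenyl member's reaction forwards and the 4-chlorophenyl member's backwards add up to an exchange, whose energy is the 2-fluorophenyl member's reaction energy less the 4-chlorophenyl member's.

On going from the gas phase to the conductor-like model of acetonitrile the reaction energy of the 4-chlorophenyl member shifts by +3.7 kcal/mol, the one of the 2-fluorophenyl member by +2.9 kcal/mol; the difference between the two changes by 0.8 kcal/mol, from +1.9 kcal/mol to +1.1 kcal/mol.

The count for this class covers 363 pairs built from 281 reactions: this change of medium shifts a reaction energy by 3.5 kcal/mol and the difference within a pair by 0.4 kcal/mol, median sizes; in eight pairs out of ten the difference changes by at most 1.0 kcal/mol; a lower member can be named in the gas phase in 186 pairs: in the conductor-like model of acetonitrile the same member is lower in 168, the other in 6, and the call is too close in 12; this pair was itself counted.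

Given a further pair from this class, take the difference as it stands in the gas phase and use that value in the conductor-like model of acetonitrile: eight pairs out of ten stay within 1.0 kcal/mol; the lower member stays the lower in 168 of 186 pairs that can be ranked; one reaction energy alone shifts by 3.5 kcal/mol in the median, at least double the 0.4 kcal/mol of a difference; what is measured is the change of medium, not the error of the continuum model.

For this pair the rule is off by 0.8 kcal/mol, a miss within the 1.0 kcal/mol that covers eight pairs in ten; and the 4-chlorophenyl member keeps the lower reaction energy from the gas phase to the conductor-like model of acetonitrile.

How often such an estimate holds was counted on some computed cases of the class; for further cases it may hold less often.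

With the geometries unchanged, a better level, ωB97M-V/def2-TZVP, gives gas-phase reaction energies of -93.2 kcal/mol for the 4-chlorophenyl member and -92.7 kcal/mol for the 2-fluorophenyl member. By those values the two reaction energies are too close to rank. In acetonitrile, by the same solvent shifts as above, they become -89.5 kcal/mol for the 4-chlorophenyl member and -89.8 kcal/mol for the 2-fluorophenyl member, so there the two reaction energies are too close to rank.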